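At the reactant end of the path, before any bond has started to change, there is a single neutral molecule built around one six-membered ring that holds sulfur and oxygen. The step as drawn is `N#Cc1ccc([C@@H:2]2[CH:3]=[CH:5][CH2:8][O:7][S@:6]2=O)cc1>>N#Cc1ccc(/[CH:2]=[CH:3]\[CH:5]=[CH2:8])cc1.O=[S:6]=[O:7]`. As drawn, from left to right, this step is a retro-hetero-Diels-Alder loss of sulfur dioxide from a sultine to a diene.

The reactant `N#Cc1ccc([C@@H:2]2[CH:3]=[CH:5][CH2:8][O:7][S@:6]2=O)cc1` is the sultine, and its ring can be walked atom by atom. C2 is bonded to S6 and to C3, C3 is double-bonded to C5, C5 is bonded to C8, C8 is bonded to O7, and O7 is bonded to S6. This ring has six members: four carbons, one oxygen and one sulfur.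

The reacting atoms carry the following. C2 bears one hydrogen and a para-cyanophenyl group, with the cyano group on the benzene ring opposite the point of attachment. C3 and C5 each bear one hydrogen. C8 is a methylene group, with two hydrogens and no other substituent. O7 has only its two ring bonds. S6 carries a further oxygen, unlabelled, through a double bond. C2 and S6 are both drawn as stereocentres, each with a defined configuration.

Two bonds break: C2-S6 and C8-O7. S6 and O7 stay bonded to each other and leave as one unit, with the unlabelled oxygen still on S6. That unit is sulfur dioxide, `O=[S:6]=[O:7]`, in which O7-S6 rises to a double bond. The four carbons left behind make up the chain of the diene `[CH2:8]=[CH:5]/[CH:3]=[CH:2]\c1ccc(C#N)cc1`. In this chain, C2-C3 rises to a double bond, C5-C8 rises to a double bond, and C3-C5 drops to a single bond. The para-cyanophenyl group remains on C2, now a terminal carbon of the diene, and C8 is the methylene end at the other terminus. The C2-C3 double bond is drawn cis, with the para-cyanophenyl group and C5 on the same side. Neither product has a stereocentre at C2 or S6.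

At the saddle point the reacting atoms C2, C3, C5, C8, O7 and S6 form a ring of six atoms, and the shape is endo.

Energies are electronic, at B3LYP-D3(BJ)/def2-SVP in the gas phase, counted from the minimum at the reactant end of the path; how far a bond has come means the share made of its change in Wiberg bond order between the path's two ends. 22.5 kcal/mol up to the saddle point, +9.5 kcal/mol from end to end of the path. The saddle point has C2-S6 at 2.41 Å (bond order 0.32) and C8-O7 at 1.91 Å (bond order 0.44). On the mean the two breaking bonds have come 57% of their way at the saddle point; the 276 steps of its class computed alike show a median of 55%, eight of ten between 53% and 57%: this step lies at the upper edge of that span, within a point of its end. Up to a reaction energy of +7.3 kcal/mol, their median, these steps make up the less uphill half, with saddle points at a median of 54%; the other half at 56%: in this class the bonds have come less far at the saddle points of the less uphill steps; this step is of the more uphill half. Three classes, computed alike and ordered by their median reaction energies, each with that median and, behind it, the median of how far the bonds have come at its saddle points: a reduction of a carbonyl group by a borane (hydride from boron to carbon), 156 steps: -41.2 kcal/mol, 31%; an electrocyclic ring opening of a cyclobutene, 210 steps: -9.5 kcal/mol, 45%; this step's class, 276 steps: +7.3 kcal/mol, 55%. Eight of ten or more of the steps of this step's class keep within 2 points of its median; allow for as much on a next step of the class; less far the less uphill that next step is.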